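`C/[CH:6]=[CH:5]/[CH:4]=[CH:8]/Cl.FC(F)(F)[CH:2]=[O:1]>>C[C@@H:6]1[CH:5]=[CH:4][C@H:8](Cl)[C@@H:2](C(F)(F)F)[O:1]1`

`C/[CH:6]=[CH:5]/[CH:4]=[CH:8]/Cl.C[CH:2]=[O:1]>>C[C@H:6]1[CH:5]=[CH:4][C@@H:8](Cl)[C@H:2](C)[O:1]1`

One class holds both reactions shown: taken from left to right as drawn, either one is a hetero-Diels-Alder reaction of a diene with a heterodienophile.

One group separates the two reactions: C2 carries a trifluoromethyl group in the trifluoromethyl member and a methyl group in the methyl member. On the left-hand side of each stand two molecules. One is the diene, the same in both members, with chlorine on C8 and a methyl group on C6; its double bonds are C5-C6 and C8-C4, linked by the single bond C4-C5. The other is an aldehyde, with its double bond at C2-O1. On the right-hand side of each stands one molecule, a ring of six atoms, running C2, O1, C6, C5, C4, C8. Two bonds are new there: C8-C2 forms, and C6-O1 forms. C2-O1 drops to a single bond. C5-C6 drops to a single bond, and so does C8-C4. C4-C5 rises to a double bond. The changed group sits directly on C2 on both sides, and so on an atom whose bonds change. On the left, C2 is the aldehyde carbon; on the right, it is a ring carbon bonded to O1 and C8.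

The four numbers rest on the structures optimised at B3LYP-D3(BJ)/def2-SVP; right-hand side less left-hand side, taken between the separate, relaxed molecules of the two sides: that is either member's reaction energy; neither the kind of energy nor the medium changes: each number is an electronic reaction energy in the gas phase; lower means further towards the negative; at 1.0 kcal/mol or less apart, two reaction energies are too close to call.

The trifluoromethyl member has a reaction energy of -33.8 kcal/mol at B3LYP-D3(BJ)/def2-SVP, the methyl member one of -26.4 kcal/mol: the trifluoromethyl member is lower in reaction energy by 7.4 kcal/mol.

The reaction energies at B3LYP-D3(BJ)/def2-TZVP are -25.9 kcal/mol (the trifluoromethyl member) and -19.6 kcal/mol (the methyl member): the trifluoromethyl member is lower in reaction energy by 6.3 kcal/mol.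

The methyl member's reaction energy less the trifluoromethyl member's equals the energy of an exchange on paper, in which the methyl member's reaction runs forwards and the trifluoromethyl member's backwards.

The step from B3LYP-D3(BJ)/def2-SVP to B3LYP-D3(BJ)/def2-TZVP changes the reaction energy of the trifluoromethyl member by +7.9 kcal/mol and that of the methyl member by +6.8 kcal/mol: the difference goes from +7.4 kcal/mol to +6.3 kcal/mol, a change of 1.1 kcal/mol.

The count for this class covers 527 pairs built from 530 reactions: signs aside, the median is 6.7 kcal/mol for a reaction energy's shift and 0.4 kcal/mol for a difference's change, and 1.0 kcal/mol bounds the change in eight pairs out of ten; 381 pairs can be ranked at B3LYP-D3(BJ)/def2-SVP, and at B3LYP-D3(BJ)/def2-TZVP the ranking is unchanged in 360, reversed in 2 and lost, as too close, in 19; this pair is part of that count.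

If the pair is a new one of this class, take the difference at B3LYP-D3(BJ)/def2-TZVP to be its value at B3LYP-D3(BJ)/def2-SVP: within 1.0 kcal/mol of that value eight times out of ten; the lower member stays the lower in 360 of 381 pairs that can be ranked; single reaction energies are shifted at least twice as much, 6.7 kcal/mol against 0.4 kcal/mol in the median; agreement between the two settings is counted; the accuracy of either level is a separate matter.

This pair: a change of 1.1 kcal/mol in the difference, outside the 1.0 kcal/mol that covers eight pairs in ten; at B3LYP-D3(BJ)/def2-SVP as at B3LYP-D3(BJ)/def2-TZVP, the lower reaction energy belongs to the trifluoromethyl member.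

How often such an estimate holds was counted on some computed cases of the class; for further cases it may hold less often.

On the same geometries the more reliable ωB97M-V/def2-TZVP gives reaction energies of -34.4 kcal/mol for the trifluoromethyl member and -27.9 kcal/mol for the methyl member.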